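Look at the groups on the reacting atoms as drawn, and you find an acetyl group and a hydroxyl group sharing one carbon, with an isocyanate group attached to that same carbon through its nitrogen: `C[C:1](=O)[C@@H:7](O)[N:2]=[C:9]=O>>C[C:1](=O)[N:2]1[C:9](=O)[C@@H:7]1O`. The steps classed with this one are steps that start from one molecule, taken from a public data set and computed anew; they share one pattern of bonds with it: a carbon-carbon bond forms, a carbon-nitrogen bond forms, a carbon-carbon bond breaks and a carbon-nitrogen double bond becomes a single bond. Of a structure only the changing bonds, and which of them have an atom in common, decide on membership; 10 non-hydrogen atoms is the largest member's size.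

Now read the reactant with me. What does C7 carry? You see a hydrogen, the hydroxyl group, the carbonyl carbon C1 and the nitrogen N2. C1 bears a methyl group and its carbonyl oxygen. N2 has a double bond to C9, and C9 has a second double bond, to its own oxygen. Which bonds change on the way to the product? On the left C1 is attached to C7; on the right it is attached to N2. You mark C7-C1 as the bond that breaks and C1-N2 as a new bond. On the right you also find C7 joined to C9: C7-C9 forms, and N2-C9 drops to a single bond. At the saddle point the reacting atoms form a ring of four atoms. And what is new in the product? A ring of three atoms, made up of N2, C9 and C7, with the acetyl group on N2 and C9 now a carbonyl carbon inside the ring.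

On geometries from B3LYP-D3(BJ)/def2-SVP throughout: electronic energies in the gas phase, with barriers from the minimum at the reactant end of the path. +0.1 kcal/mol: by so much this step's barrier moves from B3LYP/def2-SVP, 86.7 kcal/mol, to B3LYP-D3(BJ)/def2-SVP, 86.8 kcal/mol. Among the 101 steps of its class computed alike the median move is -0.6 kcal/mol; between -1.7 kcal/mol and 0.0 kcal/mol lie eight of ten: this step lies over the upper end of that span. A median move of -0.6 kcal/mol is less than the scatter around it: the allowance counts for more than the median; for a next step computed alike expect the barrier at B3LYP-D3(BJ)/def2-SVP within 1.1 kcal/mol of its barrier at B3LYP/def2-SVP plus the class's median: it held in eight of ten or more of these steps. Taken as it is, this step's barrier at B3LYP/def2-SVP misses the one at B3LYP-D3(BJ)/def2-SVP by 0.1 kcal/mol; the class's median added gives a sum of 86.1 kcal/mol, 0.7 kcal/mol away: within the allowance; for this one step adding the median widens the miss; that allowance is the span's longer side from the median: a step can lie beyond the end nearer the median and within the allowance. This step is itself among the 101 steps counted.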